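Bonds to sort out in `O=[CH:5]/[CH:8]=N\[C:1](O)=[O:6]>>O=[CH:5][O:6][C:1]1(O)N=[CH:8]1`: C1-C8 and C5-O6 form, C5-C8 breaks, C1-O6 drops to a single bond. This step is classed by the bonds that change in it: a carbon-carbon bond forms, a carbon-oxygen bond forms, a carbon-carbon bond breaks and a carbon-oxygen double bond becomes a single bond; the other members are steps that start from one molecule, taken from two public data sets and computed anew, that share this pattern. Membership goes by the changing bonds and by which of them share an atom, not by what else the molecule bears; the largest member has 10 non-hydrogen atoms.

The reactant is one open chain. C5 is a formyl carbon, bearing a hydrogen and a carbonyl oxygen, and it is joined to C8. C8 carries one hydrogen and a double bond to the chain nitrogen. That nitrogen is singly bonded to C1, and C1 carries a hydroxyl group and the carbonyl oxygen O6. Worth keeping in mind when reading the drawing: the two carbonyl groups stand at the two ends of the chain, C1 and C8 are linked only through the nitrogen, and O6 lies four bonds away from C5 along the chain. At the saddle point the reacting atoms C1, C8, C5 and O6 make up a ring of four atoms. New in the product is a three-membered ring of C1, the nitrogen and C8, with a formate link on it: C1 now bears O6 beside its hydroxyl group, O6 bears C5, and C8 bears C1 in place of C5.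

Barriers from the minimum at the reactant end of the path, in electronic energy, in the gas phase, on geometries optimised at B3LYP-D3(BJ)/def2-SVP. At B3LYP-D3(BJ)/def2-SVP this step's barrier is 77.6 kcal/mol, at ωB97M-V/def2-TZVP 74.9 kcal/mol: a move by -2.7 kcal/mol. In its class, 119 steps computed alike, the same change comes to -0.3 kcal/mol in the median and to between -3.0 kcal/mol and +3.2 kcal/mol in eight of ten: this step lies inside that span. In the median the class hardly moves, by -0.3 kcal/mol: what matters is the allowance; for a next step of this class computed alike, add the class's median to its barrier at B3LYP-D3(BJ)/def2-SVP and allow 3.5 kcal/mol either way for the barrier at ωB97M-V/def2-TZVP: it held in eight of ten or more of these steps. This step's own barriers, 77.6 kcal/mol at B3LYP-D3(BJ)/def2-SVP and 74.9 kcal/mol at ωB97M-V/def2-TZVP, differ by 2.7 kcal/mol; with the median added the sum reads 77.3 kcal/mol and misses by 2.4 kcal/mol: within the allowance. The 119 steps counted include this step.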